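Let us begin with what stands on the board, and with what sits on the atoms that are going to react. On the left we draw the diene `C[C:7]([CH:6]=[CH2:1])=[CH2:9]`. Its two ends, C1 and C9, are methylene carbons that carry hydrogen alone. The inner carbon C6 carries one hydrogen, and the inner carbon C7 carries a methyl group. Beside it we draw the aldehyde `FC[CH:2]=[O:8]`. Its carbonyl carbon C2 carries one hydrogen and a methylene group, and that methylene group carries a fluorine atom. The oxygen O8 is bonded to C2 alone.

Written out as a whole, the fluoro member is `C[C:7]([CH:6]=[CH2:1])=[CH2:9].FC[CH:2]=[O:8]>>C[C:7]1=[CH:6][CH2:1][C@H:2](CF)[O:8][CH2:9]1`.

Let us walk along that drawing. Two bonds form, C1-C2 and C9-O8. The new ring holds six atoms: C1, C2, O8, C9, C7 and C6. Between the two sides of the arrow, C2-O8 drops to a single bond, C1-C6 drops to a single bond, C7-C9 drops to a single bond, and C6-C7 rises to a double bond. The methyl group stays on C7, and the side chain stays on C2.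

All four members of our series share this diene, these atom labels and this ring of six reacting atoms. What differs is the group on the methylene carbon next to C2. In the fluoro member that group is the fluorine atom we have just drawn. The other three carry a phenyl ring there, and we write their aldehydes underneath: the 3,5-difluorophenyl member `O=CCc1cc(F)cc(F)c1`, the 4-bromophenyl member `O=CCc1ccc(Br)cc1` and the pentafluorophenyl member `O=CCc1c(F)c(F)c(F)c(F)c1F`.

That gives us two groups on the board: one member with a halogen directly on the methylene carbon, and three with a halogen-bearing ring on it. Let us count bonds along the side chain. The fluorine atom of the fluoro member stands two bonds from C2. In the 3,5-difluorophenyl member the fluorine atoms stand five bonds from C2, and in the 4-bromophenyl member the bromine atom stands six bonds from C2. The pentafluorophenyl ring alone has fluorine on its two ortho carbons, four bonds from C2. Every one of these changes lies outside the six reacting atoms.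

Now the open questions. How high is the barrier for each member? Which other quantity moves from member to member along with it? We take one quantity at a time, and for that we need a common footing for the energies: unless something else is named, barriers are counted from the separated molecules and given in electronic energy, in the gas phase, at ωB97M-V/def2-TZVP//B3LYP-D3(BJ)/def2-SVP. The members are compared by their exo transition states, and the endo ones are left out.

For the four saddle points, in rising order of the barrier in electronic energy above the separated molecules at ωB97M-V/def2-TZVP//B3LYP-D3(BJ)/def2-SVP in the gas phase: the fluoro member, 25.4 kcal/mol, and the 3,5-difluorophenyl member, 25.7 kcal/mol, and the 4-bromophenyl member, 25.8 kcal/mol, about the same; the pentafluorophenyl member, 27.8 kcal/mol. Across these members we read a range of 2.4 kcal/mol between the lowest and the highest value of the barrier in electronic energy above the separated molecules at ωB97M-V/def2-TZVP//B3LYP-D3(BJ)/def2-SVP in the gas phase in the series. The same four structures also carry a range of 2.9 kcal/mol between the lowest and the highest value of the barrier in electronic energy above the separated molecules at B3LYP-D3(BJ)/def2-SVP in the gas phase in the series.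

Our first candidate is the overall energy of the ring closure. How much energy separates the two sides of the arrow in each member? In rising order of the reaction energy in electronic energy between the separate, relaxed molecules of the two sides at ωB97M-V/def2-TZVP//B3LYP-D3(BJ)/def2-SVP in the gas phase: the fluoro member, -30.4 kcal/mol, and the 3,5-difluorophenyl member, -30.0 kcal/mol, and the pentafluorophenyl member, -29.8 kcal/mol, and the 4-bromophenyl member, -29.4 kcal/mol, about the same.

Next we look inside the saddle points themselves. How long are the two forming bonds in each member? For the fluoro member, the optimised structure has lengths of 2.06 Å for C1-C2 and 2.08 Å for C9-O8 at the transition state of the fluoro member. Moving to the first of the rings, we find lengths of 2.05 Å for C1-C2 and 2.07 Å for C9-O8 at the transition state of the 3,5-difluorophenyl member. The bromine-bearing ring comes with lengths of 2.05 Å for C1-C2 and 2.06 Å for C9-O8 at the transition state of the 4-bromophenyl member. Last on the board, the calculation places lengths of 2.08 Å for C1-C2 and 2.06 Å for C9-O8 at the transition state of the pentafluorophenyl member.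

Then the carbonyl group, the part of the reaction that lies nearest to the varied group as drawn. What do its two atoms carry at the saddle point? Before we write anything down, a word on conventions: the charges are IAO charges and the bond orders are of Wiberg's kind, in the IAO basis, at B3LYP-D3(BJ)/def2-SVP.

We start with the oxygen. Here we find O8 with a charge of -0.45 e at the transition state of the fluoro member, beside O8 with a charge of -0.45 e at the transition state of the 3,5-difluorophenyl member. Next to these we write O8 with a charge of -0.45 e at the transition state of the 4-bromophenyl member, and O8 with a charge of -0.44 e at the transition state of the pentafluorophenyl member.

Now the carbon that bears the side chain. The fluoro member has C2 with a charge of 0.15 e at the transition state of the fluoro member, and we set beside it C2 with a charge of 0.16 e at the transition state of the 3,5-difluorophenyl member. The remaining two rings give C2 with a charge of 0.16 e at the transition state of the 4-bromophenyl member, and C2 with a charge of 0.16 e at the transition state of the pentafluorophenyl member.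

One last question for the board: where along the path does each saddle point stand? The transition state of the fluoro member is early, and the transition state of the pentafluorophenyl member is early. The transition state of the 3,5-difluorophenyl member is central, and the transition state of the 4-bromophenyl member is central.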